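How high is the barrier of this step, and what does its transition state look like? The reaction as drawn is `[n:5]1[c:1](-c2ccc(cc2)C(N[C@H](C(=O)O)CCCC/N=C(\S)N)=O)[n:2][n:4][c:10](C)[n:9]1.C1[C@@H]2C[C@H](C1)[CH:6]=[CH:3]2>>C(CCC/N=C(\S)N)[C@@H](C(O)=O)NC(c1ccc(cc1)[C@@:1]12[N:2]=[N:4][C@:10]([C@H:3]3[C@H]4C[C@@H]([C@H:6]32)CC4)([N:9]=[N:5]1)C)=O`. As drawn, the step is a cycloaddition of an alkene to a tetrazine, as far as the bicycle that still holds nitrogen.

Read the structures before any number. The substrate contains a six-membered ring of four nitrogen atoms and two carbon atoms. Those two carbons are C1 and C10. C10 carries a methyl group; C1 carries a benzene ring, and that benzene ring bears an amide group. The norbornene offers the double bond C6-C3, and each of its two carbons carries one hydrogen. In the product C1 is bonded to C6 and C10 to C3, so C1-C6 and C10-C3 are new bonds. Between the same pictures C6-C3 turns into a single bond. N5-C1, C1-N2, C10-N9 and C10-N4 drop to single bonds, while N9-N5 and N2-N4 rise to double bonds.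

Several things are open. A methyl group on one ring carbon and a benzene ring on the other make the two ring carbons different: are the two new bonds of equal length at the transition state? What do the other bonds look like there? Which partner gives up charge? What is the cost, and where does the step end? Both geometries and energies are those of OrbMol v2, a neural network potential. The potential aims to copy ωB97M-V with def2-TZVPD. Energies and geometries both include a correction from a small network trained on like steps at the potential's target DFT level.

Take the lengths. C10-C3 in the transition state, 2.15 Å, is shorter than C1-C6, 2.20 Å. The yardstick for those bonds is the product, with C1-C6 of length 1.56 Å at the end of the path and a C10-C3 distance of 1.55 Å at the path's end. A distance is one measure, and it needs a second. For that second measure, the charges and the Wiberg bond orders come from GFN2-xTB. The new bonds come out with a bond order of 0.26 for C1-C6 at the saddle point and a bond order of 0.30 for C10-C3. The alkene bond has a bond order of 1.52 for C6-C3. Around C1 the ring bonds show a bond order of 1.25 for N5-C1 and a bond order of 1.22 for C1-N2. Around C10 they show a bond order of 1.25 for C10-N9 and a bond order of 1.22 for C10-N4. The two nitrogen-nitrogen bonds have a bond order of 1.51 for N9-N5 and a bond order of 1.55 for N2-N4. The norbornene has given up electron density at the saddle point, and the substrate has taken up electron density at the transition state.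

Now the cost. For the energies, numbers mean gas-phase electronic energy, measured from the isolated molecules. How high is the climb? The computation finds an 8.0 kcal/mol barrier. Where does the step end? It has an energy change of -29.0 kcal/mol between the separated, relaxed molecules of the two sides. The barrier is that of one initial conformer.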